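Which atoms join in `COC(=O)[N-:8]/[N+:6](C)=[N:7]/C.C[Se][CH:2]=[CH2:1]>>COC(=O)[N:8]1[N:6](C)[N:7](C)[CH2:1][C@H:2]1[Se]C`, and what stands on each side of the step?

The step drawn here, read from left to right, is a 1,3-dipolar cycloaddition of an azimine to an alkene.

In the azimine, the terminal nitrogen N8 carries a methoxycarbonyl group and the formal negative charge. The central nitrogen N6 carries a methyl group and the formal positive charge; it is joined to N8 by a single bond and to N7 by a double bond. The other terminal nitrogen, N7, carries a methyl group. The alkene is methyl vinyl selenide: C1 is its unsubstituted methylene end, and C2 carries one hydrogen and a methylseleno group. The product is one neutral molecule built on a saturated ring of five atoms, three nitrogens and two carbons, in the sequence N8, N6, N7, C1, C2. Two bonds are new on the product side: N7-C1 joins the methyl-bearing end of the azimine to the methylene end of the alkene, and N8-C2 joins the nitrogen with the methoxycarbonyl group to the carbon with the selenium. As drawn, no bond breaks. C1-C2 drops to a single bond, and N7-N6 drops to a single bond. The formal charges on N8 and N6 are gone. In the product C2 is a stereocentre, drawn with one defined configuration.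

Electronic energies in the gas phase are used throughout; one set of geometries, optimised at B3LYP-D3(BJ)/def2-SVP, serves both levels; each reaction energy is taken between the separate, relaxed molecules of the two sides. For this step the calculation gives a reaction energy of -45.8 kcal/mol at B3LYP-D3(BJ)/def2-SVP and of -36.4 kcal/mol at B3LYP-D3(BJ)/def2-TZVP; the shift is +9.4 kcal/mol. For this class (232 counted steps), the shift has a median of +10.0 kcal/mol, eight of ten from +8.5 kcal/mol to +11.5 kcal/mol; this step is among those counted and lies inside that span. Given a further step of the class, add 10.0 kcal/mol to its reaction energy at B3LYP-D3(BJ)/def2-SVP to estimate the one at B3LYP-D3(BJ)/def2-TZVP, with a margin of 1.5 kcal/mol, as far as that span reaches from the median; it is the shift's spread that the margin measures: how near either level comes to the true value is another matter. Worked on this step, -45.8 kcal/mol plus 10.0 kcal/mol makes -35.8 kcal/mol; the calculation at B3LYP-D3(BJ)/def2-TZVP has -36.4 kcal/mol, 0.6 kcal/mol away, inside the margin.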